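`N#CC[C:8](CC#N)=[S+:9][O-:6].FC(F)(F)[C:1]#[CH:4]`

Two cyanomethyl groups sit on C8, the carbon bound to sulfur in the first molecule, and the formal charges lie next door: positive on S9, negative on O6. The second molecule is a terminal alkyne, with the trifluoromethyl group on C1 and a hydrogen on C4. The reaction as drawn is `N#CC[C:8](CC#N)=[S+:9][O-:6].FC(F)(F)[C:1]#[CH:4]>>N#CC[C:8]1(CC#N)[S:9][O:6][C:1](C(F)(F)F)=[CH:4]1`.

The step drawn here, read from left to right, is a 1,3-dipolar cycloaddition of a sulfine (a thiocarbonyl oxide) to an alkyne.

Two bonds form, C8-C4 and O6-C1. C8-S9 drops to a single bond. C4-C1, a triple bond as drawn on the left, stands as a double bond on the right. The drawn product holds a ring of five atoms: C8, S9, O6, C1 and C4. Both cyanomethyl groups stay on C8, and the trifluoromethyl group stays on C1, now the ring carbon joined to O6. At the saddle point the reacting atoms form a ring of five atoms.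

The saddle point and the minima on both sides were optimised at B3LYP-D3(BJ)/def2-SVP, and every other level here is a single point on those geometries. How high is the barrier at the level of the optimisation? What do three other levels give on the same geometries? In which direction, and by how much, does each of them stand apart from the first?

For the energies, barriers are counted from the separated molecules; unless something else is named they are given in electronic energy, in the gas phase, at B3LYP-D3(BJ)/def2-SVP. The optimisation's own level assigns the step a 10.7 kcal/mol barrier in electronic energy above the separated molecules at B3LYP-D3(BJ)/def2-SVP in the gas phase. Next comes a change of basis set alone, and the calculation then has an 18.8 kcal/mol barrier in electronic energy above the separated molecules at B3LYP-D3(BJ)/def2-TZVP//B3LYP-D3(BJ)/def2-SVP in the gas phase. Two other functionals remain, each with its own basis set. The first of them gives a 15.1 kcal/mol barrier in electronic energy above the separated molecules at M06-2X/6-311+G(d,p)//B3LYP-D3(BJ)/def2-SVP in the gas phase. The second gives a 23.9 kcal/mol barrier in electronic energy above the separated molecules at ωB97X-D/def2-TZVP//B3LYP-D3(BJ)/def2-SVP in the gas phase.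

Now the two ends of the step, taken in the same order of levels. The starting point is a reaction energy in electronic energy between the separate, relaxed molecules of the two sides at B3LYP-D3(BJ)/def2-SVP in the gas phase that comes to -67.9 kcal/mol. The change of basis set brings a reaction energy in electronic energy between the separate, relaxed molecules of the two sides at B3LYP-D3(BJ)/def2-TZVP//B3LYP-D3(BJ)/def2-SVP in the gas phase that comes to -49.8 kcal/mol. The next single point yields a reaction energy in electronic energy between the separate, relaxed molecules of the two sides at M06-2X/6-311+G(d,p)//B3LYP-D3(BJ)/def2-SVP in the gas phase that comes to -66.8 kcal/mol. The last one yields a reaction energy in electronic energy between the separate, relaxed molecules of the two sides at ωB97X-D/def2-TZVP//B3LYP-D3(BJ)/def2-SVP in the gas phase that comes to -54.3 kcal/mol.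

What remains is the third question, the distance of each single point from the level of the optimisation, for the barrier alone. Set against B3LYP-D3(BJ)/def2-SVP, B3LYP-D3(BJ)/def2-TZVP//B3LYP-D3(BJ)/def2-SVP raises the barrier, counted from the separated molecules, by 8.1 kcal/mol, both in electronic energy in the gas phase. For the next level in the sequence, set against B3LYP-D3(BJ)/def2-SVP, M06-2X/6-311+G(d,p)//B3LYP-D3(BJ)/def2-SVP raises the barrier, counted from the separated molecules, by 4.4 kcal/mol, both in electronic energy in the gas phase. Finally, set against B3LYP-D3(BJ)/def2-SVP, ωB97X-D/def2-TZVP//B3LYP-D3(BJ)/def2-SVP raises the barrier, counted from the separated molecules, by 13.2 kcal/mol, both in electronic energy in the gas phase.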